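Question: for the step `C/[C:2]([CH:9]=O)=[C:6](/C)N>>C[C:2](=[C:9]=O)[CH:6](C)N`, how high is the barrier, and by how much does that number differ from one level of theory to another?

The bond C6-H9 forms and the bond C9-H9 breaks. H9 starts on the aldehyde carbon C9 and ends on C6, the carbon that carries a methyl group and the amino group. In the same step C2-C9 rises to a double bond and C6-C2 drops to a single bond. C9 ends doubly bonded to both C2 and its oxygen, and C6 ends with four single bonds. At the saddle point the reacting atoms C2, C9, H9 and C6 form a ring of four atoms.

The saddle point and the minima on both sides were optimised at B3LYP-D3(BJ)/def2-SVP, and every other level here is a single point on those geometries. Three things are open. What does each change of level do to the barrier? How high is the barrier at each level? What is the reaction energy at each level?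

Unless something else is named, an energy here is an electronic energy at B3LYP-D3(BJ)/def2-SVP in the gas phase, and a barrier is counted from the minimum at the reactant end of the path.

The answer starts with the shifts, and the dispersion term comes up for inspection ahead of the rest. In the calculation, at B3LYP-D3(BJ)/def2-SVP, in electronic energy, the D3(BJ) dispersion term moves the barrier, counted from the minimum at the reactant end of the path, by 0.2 kcal/mol, which counts as about the same. Next comes the change to another functional and another basis set. The calculation shows that going from B3LYP-D3(BJ)/def2-SVP to ωB97M-V/def2-TZVP//B3LYP-D3(BJ)/def2-SVP, in electronic energy in the gas phase, raises the barrier, counted from the minimum at the reactant end of the path, by 2.3 kcal/mol.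

The barriers themselves come in the same order of levels. As computed, the barrier in electronic energy above the minimum at the reactant end of the path in the gas phase, always with the saddle point and the minima on both sides as optimised at B3LYP-D3(BJ)/def2-SVP, comes to 59.1 kcal/mol at B3LYP-D3(BJ)/def2-SVP, 58.9 kcal/mol at B3LYP/def2-SVP and 61.4 kcal/mol at ωB97M-V/def2-TZVP.

The reaction energy is the remaining question, taken in that order again. The step has a 17.2 kcal/mol reaction energy in electronic energy between the minima at the two ends of the path at B3LYP-D3(BJ)/def2-SVP in the gas phase. Next comes a 17.1 kcal/mol reaction energy in electronic energy between the minima at the two ends of the path at B3LYP/def2-SVP//B3LYP-D3(BJ)/def2-SVP in the gas phase. Then comes a 13.4 kcal/mol reaction energy in electronic energy between the minima at the two ends of the path at ωB97M-V/def2-TZVP//B3LYP-D3(BJ)/def2-SVP in the gas phase.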